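In `C[c:4]1nc[cH:1][n:9][n:7]1.COB(OC)[C:5]#[CH:8]>>COB(OC)[c:5]1[c:4](C)nc[cH:1][cH:8]1.[N:9]#[N:7]`, the bonds to be made are C4-C5 and C1-C8, and those to be broken are C4-N7 and N9-C1. The step drawn here, read from left to right, is a Diels-Alder reaction of a triazine or pyridazine with an alkyne in which dinitrogen leaves in the same kinetic step. From the saddle point the path followed at this level leads down to the aromatic ring and dinitrogen and passes the bicyclic adduct's geometry without stopping at a minimum. The triazine `C[c:4]1nc[cH:1][n:9][n:7]1` is a six-membered ring of three nitrogens and three carbons. C4 carries a methyl group and is bonded to N7 and to the ring nitrogen that bears no label. N7 is bonded to N9, and N9 to C1, which carries a hydrogen. Two ring atoms separate C4 from C1 on either side of the ring. The alkyne `[CH:8]#[C:5]B(OC)OC` is terminal: C5 carries a boron atom with two methoxy groups, and C8 carries a hydrogen. The new bonds C4-C5 and C1-C8 join the two molecules at these ring atoms. Loss of C4-N7 and N9-C1 frees N7 and N9 as dinitrogen, `N#N`, with a triple bond between them, while the C5-C8 triple bond becomes an aromatic ring bond. The new ring in `COB(OC)[c:5]1[cH:8][cH:1]cn[c:4]1C` is a pyridine of five carbons and one nitrogen, in which C5 bears the boron atom and C8 a hydrogen. On geometries from B3LYP-D3(BJ)/def2-SVP throughout: electronic energies in the gas phase, with barriers from the separated molecules. This step's barrier is 15.8 kcal/mol at B3LYP-D3(BJ)/def2-SVP and 20.1 kcal/mol at B3LYP-D3(BJ)/def2-TZVP: it moves by +4.3 kcal/mol. Computed alike, 296 steps of its class show a median move of +3.5 kcal/mol; between +2.7 kcal/mol and +5.0 kcal/mol fall eight of ten moves: this step lies inside that span. What carries over to a next step computed alike is the barrier at B3LYP-D3(BJ)/def2-SVP plus the class's median, with an allowance of 1.5 kcal/mol, as an estimate of the barrier at B3LYP-D3(BJ)/def2-TZVP: eight of ten or more of the steps counted came within the allowance. Taken as it is, this step's barrier at B3LYP-D3(BJ)/def2-SVP misses the one at B3LYP-D3(BJ)/def2-TZVP by 4.3 kcal/mol; after the median is added the sum, 19.3 kcal/mol, stands 0.8 kcal/mol away, within the allowance. This step is itself among the 296 steps counted.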